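`N#CC[C:6]#[N+:2][S-:5].CC[C:3](C=O)=[CH2:1]>>CC[C@:3]1(C=O)[C:6](CC#N)=[N:2][S:5][CH2:1]1`

`FC(F)[C:6]#[N+:2][S-:5].CC[C:3](C=O)=[CH2:1]>>CC[C@:3]1(C=O)[C:6](C(F)F)=[N:2][S:5][CH2:1]1`

The two reactions shown share their class: either one, taken from left to right as drawn, is a 1,3-dipolar cycloaddition of a nitrile sulfide to an alkene.

Both reactions have the same alkene on the left-hand side: its C3 carries an ethyl group and a formyl group, and C1 is its methylene end, joined to C3 by a double bond. Beside the alkene stands a nitrile sulfide, an open chain of the three atoms C6, N2 and S5, with a positive formal charge on N2 and a negative one on S5. The right-hand side of each reaction is one neutral molecule with a five-membered ring that holds three carbons, one nitrogen and one sulfur. Two bonds form, C6-C3 and S5-C1, and they close that ring. C3-C1 drops to a single bond. C6-N2, a triple bond on the left-hand side, is a double bond on the right-hand side. No bond between labelled atoms is gone; the formal charges on N2 and S5 are. The one group that is changed stands on C6: the cyanomethyl member has a methylene carrying a cyano group there, and the difluoromethyl member has a carbon carrying two fluorines and one hydrogen. On both sides of each reaction that group sits directly on C6, an atom whose bonds change; on the right-hand side it stands outside the ring.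

Two reaction energies within 1.0 kcal/mol of each other are too close to call; otherwise the more negative one is named as the lower; the four reaction energies are electronic energies, computed at B3LYP-D3(BJ)/def2-SVP; in the solvent model no structure is relaxed again: reactants and products stand as optimised in the gas phase; right-hand side less left-hand side, taken between the separate, relaxed molecules of the two sides: that is either member's reaction energy.

Taken in the gas phase, the reaction energy is -44.4 kcal/mol in the cyanomethyl member's case and -48.4 kcal/mol in the difluoromethyl member's, so that the difluoromethyl member lies 4.0 kcal/mol lower.

The cyanomethyl member's reaction energy in a conductor-like polarizable continuum model of toluene amounts to -42.5 kcal/mol, the difluoromethyl member's to -47.4 kcal/mol; the difference comes to 4.9 kcal/mol, and the lower value belongs to the difluoromethyl member.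

The difluoromethyl member's reaction energy less the cyanomethyl member's equals the energy of an exchange on paper, in which the difluoromethyl member's reaction runs forwards and the cyanomethyl member's backwards.

Putting the conductor-like model of toluene in place of the gas phase shifts the cyanomethyl member's reaction energy by +1.9 kcal/mol and the difluoromethyl member's by +1.0 kcal/mol: the difference goes from -4.0 kcal/mol to -4.9 kcal/mol, a change of 0.9 kcal/mol.

For 1,131 pairs from 621 reactions of the class, signs aside, the median is 1.4 kcal/mol for a reaction energy's shift and 0.4 kcal/mol for a difference's change, and 0.8 kcal/mol bounds the change in eight pairs out of ten; ranking is possible in the gas phase for 879 pairs: in the conductor-like model of toluene the ranking comes out the same in 854, opposite in 1, too close to call in 24; this pair was itself counted.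

If the pair is a new one of this class, take the difference as it stands in the gas phase and use that value in the conductor-like model of toluene: eight pairs out of ten stay within 0.8 kcal/mol; the ranking is kept in 854 of 879 ranked pairs; single reaction energies are shifted at least twice as much, 1.4 kcal/mol against 0.4 kcal/mol in the median; what is measured is the change of medium, not the error of the continuum model.

Carried over unchanged, this pair's difference would be off by 0.9 kcal/mol, outside the 0.8 kcal/mol allowed; in the gas phase as in the conductor-like model of toluene, the lower reaction energy belongs to the difluoromethyl member.

How often such an estimate holds was counted on some computed cases of the class; for further cases it may hold less often.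

With the geometries unchanged, a better level, ωB97M-V/def2-TZVP, gives gas-phase reaction energies of -52.5 kcal/mol for the cyanomethyl member and -55.7 kcal/mol for the difluoromethyl member.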